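The forecaster started from the drawn structures: `C[C:8]([CH:7]=[CH2:4])=[CH2:1].COC(=O)[C:2](F)=[CH2:3]>>COC(=O)[C@@:2]1(F)[CH2:4][CH:7]=[C:8](C)[CH2:1][CH2:3]1`. The forecaster reasoned that the ester group and the fluorine on C2 would make one molecule electron-poor, and that the methyl group on C8 would make the other electron-rich. As drawn, from left to right, this step is a Diels-Alder reaction. Partner A is `[CH2:4]=[CH:7][C:8](=[CH2:1])C`, which bears C1, C4, C7 and C8, and partner B is `[CH2:3]=[C:2](F)C(=O)OC`, which bears C2 and C3.

C1 and C4 are the two methylene ends of partner A, and C8 carries its methyl group. C2 carries the fluorine and the ester group, and C3 is the methylene end of partner B. In the drawing, the two new bonds link C4 to C2 and C1 to C3, so a six-membered ring closes. C7-C8 rises to a double bond, and C4-C7, C8-C1 and C2-C3 each drop to a single bond.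

From that pairing the forecaster expected a normal-demand step with a barrier that should stay below that of an unactivated pair. The forecaster reasoned that the methyl group should push electron density onto C1, which would become the most nucleophilic site of partner A. The ester group and the fluorine should make C3 the most electrophilic site of partner B. C1-C3 should therefore be fairly short at the transition state. C4-C2 would still be long, since C2 would carry two substituents and would be the less electrophilic end. The forecaster judged the whole step to be strongly exothermic. It concluded that the transition state should come early, with long forming bonds.

The calculation now takes over. From here on, unless the sentence names something else, read every energy as electronic energy at ωB97M-V/def2-TZVP on geometries from B3LYP-D3(BJ)/def2-SVP in the gas phase and every barrier as measured from the separated molecules. Partner A has the HOMO of partner A at -6.4 eV at B3LYP-D3(BJ)/def2-SVP and the LUMO of partner A at -0.7 eV at B3LYP-D3(BJ)/def2-SVP. Partner B has the HOMO of partner B at -7.6 eV at B3LYP-D3(BJ)/def2-SVP and the LUMO of partner B at -1.5 eV at B3LYP-D3(BJ)/def2-SVP. Between the two molecules, the gap from the HOMO of partner B to the LUMO of partner A at B3LYP-D3(BJ)/def2-SVP, 6.9 eV, is larger than the gap from the HOMO of partner A to the LUMO of partner B at B3LYP-D3(BJ)/def2-SVP, 4.9 eV. Across the step as drawn, the calculation finds a -49.8 kcal/mol reaction energy in electronic energy between the separate, relaxed molecules of the two sides at ωB97M-V/def2-TZVP//B3LYP-D3(BJ)/def2-SVP in the gas phase.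

What does the climb consist of? Its opening component is 18.9 kcal/mol of electronic energy to distort partner A into its transition-state shape at B3LYP-D3(BJ)/def2-SVP in the gas phase. Beside it stands 10.1 kcal/mol of electronic energy to distort partner B into its transition-state shape at B3LYP-D3(BJ)/def2-SVP in the gas phase. The two distorted partners then meet with an electronic interaction energy of -16.5 kcal/mol between the two distorted partners at the transition state at B3LYP-D3(BJ)/def2-SVP in the gas phase. The 18.9 kcal/mol of electronic energy to distort partner A, the 10.1 kcal/mol of electronic energy to distort partner B and the electronic interaction energy of -16.5 kcal/mol between them add up to the barrier of 12.5 kcal/mol in electronic energy above the separated molecules at B3LYP-D3(BJ)/def2-SVP in the gas phase.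

How high is the saddle point when the same structures are scored again? Keeping the structures of the saddle point and of the minima on both sides as B3LYP-D3(BJ)/def2-SVP gave them, the barrier in electronic energy above the separated molecules in the gas phase is 12.5 kcal/mol at B3LYP-D3(BJ)/def2-SVP, 18.6 kcal/mol at M06-2X/def2-TZVP, 10.7 kcal/mol at PBE0-D3(BJ)/def2-SVP, 16.8 kcal/mol at ωB97X-D/def2-SVP and 19.5 kcal/mol at ωB97M-V/def2-TZVP. The blind forecast of 17.0 kcal/mol for the barrier in electronic energy above the separated molecules at ωB97M-V/def2-TZVP//B3LYP-D3(BJ)/def2-SVP in the gas phase lies 2.5 kcal/mol under the calculated value.

Then the geometry of the saddle point. The optimised structure has C4-C2 measuring 2.46 Å at the transition state. The forecast of 2.55 Å for C4-C2 is 0.09 Å longer than the calculated value and counts as a hit. The second new bond appears as C1-C3 measuring 2.10 Å. The forecast of 2.15 Å for C1-C3 is 0.05 Å longer than the calculated value and counts as a hit. The ring of the product has C4-C2 measuring 1.54 Å at the product end of the path and C1-C3 measuring 1.54 Å.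

By bond order is meant the Wiberg bond order in the IAO basis, by charge the IAO charge, at B3LYP-D3(BJ)/def2-SVP. Along the path the bonds change in one stage. The saddle point carries C4-C2 with a bond order of 0.23 at the transition state and C1-C3 with a bond order of 0.44. The chain of partner A shows C7-C8 with a bond order of 1.32, C4-C7 with a bond order of 1.59 and C8-C1 with a bond order of 1.44. The drawn double bond of partner B shows C2-C3 with a bond order of 1.44.

How far have the new bonds come? C4-C2 stands at 24% of its change in bond order. C1-C3 stands at 44% of its change in bond order. C1-C3 is further along than C4-C2 at the transition state. The two forming bonds have made 34% of their change in bond order on average at the transition state. The blind forecast that the transition state would be early holds: this is an early transition state.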